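Let us start with what hangs on the atoms of `N#C[C:2]1(C#N)[CH2:4][N:5]1c1ccc(OC(F)(F)F)cc1`. C2 carries two cyano groups. C4 is a plain methylene with its two hydrogens. N5 carries a phenyl ring, and that ring has a trifluoromethoxy group para to the nitrogen. Here is the whole step as drawn: `N#C[C:2]1(C#N)[CH2:4][N:5]1c1ccc(OC(F)(F)F)cc1>>N#C[C-:2](C#N)[N+:5](c1ccc(OC(F)(F)F)cc1)=[CH2:4]`. As drawn, from left to right, this step is a ring opening of an aziridine to an azomethine ylide. Reading across the arrow, C2-C4 breaks and N5-C4 rises to a double bond. The right-hand side carries a formal negative charge on C2 and a formal positive charge on N5.

What should that cost? The forecaster reasoned that the two cyano groups would stabilise a negative charge building on C2. It reasoned, mistakenly, that the aryl ring would spread the positive charge on N5; this iminium nitrogen has a full octet and cannot pass its charge into the ring by resonance. In the forecaster's view, both effects should bring the barrier down from that of an unactivated aziridine. The forecaster argued that breaking a carbon-carbon bond into separated charges should stay costly all the same. It expected the ylide to lie above the closed ring and below the top of the barrier.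

We need a convention before any height goes on the board: unless something else is named, an energy here is an electronic energy at ωB97M-V/def2-TZVP on geometries from B3LYP-D3(BJ)/def2-SVP in the gas phase, and a barrier is counted from the reactant at its lowest located minimum. Going from the aziridine to the saddle point, the calculation finds a barrier in electronic energy above the reactant at its lowest located minimum at ωB97M-V/def2-TZVP//B3LYP-D3(BJ)/def2-SVP in the gas phase that comes to 32.7 kcal/mol. The blind forecast of 28.0 kcal/mol for the barrier in electronic energy above the reactant at its lowest located minimum at ωB97M-V/def2-TZVP//B3LYP-D3(BJ)/def2-SVP in the gas phase was 4.7 kcal/mol too low.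

Where does that count begin? The path itself offers a starting point of its own, and from there we read a barrier in electronic energy above the minimum at the reactant end of the path at ωB97M-V/def2-TZVP//B3LYP-D3(BJ)/def2-SVP in the gas phase that comes to 32.7 kcal/mol.

Next we keep the geometries and change the method. On the geometries optimised at B3LYP-D3(BJ)/def2-SVP, the saddle point's and those of the minima on both sides, the barrier in electronic energy above the reactant at its lowest located minimum in the gas phase comes to 24.5 kcal/mol at B3LYP-D3(BJ)/def2-SVP, 25.6 kcal/mol at B3LYP/6-31G(d), 25.2 kcal/mol at B3LYP-D3(BJ)/def2-TZVP, 30.9 kcal/mol at ωB97X-D/6-311+G(d,p) and 32.7 kcal/mol at ωB97M-V/def2-TZVP. Each method can then be set against the one that made the geometries. First, going from B3LYP-D3(BJ)/def2-SVP to B3LYP/6-31G(d)//B3LYP-D3(BJ)/def2-SVP, in electronic energy in the gas phase, raises the barrier, counted from the reactant at its lowest located minimum, by 1.1 kcal/mol. Then, going from B3LYP-D3(BJ)/def2-SVP to B3LYP-D3(BJ)/def2-TZVP//B3LYP-D3(BJ)/def2-SVP, in electronic energy in the gas phase, moves the barrier, counted from the reactant at its lowest located minimum, by 0.6 kcal/mol, which counts as about the same. The third comparison is a step of its own: going from B3LYP-D3(BJ)/def2-SVP to ωB97X-D/6-311+G(d,p)//B3LYP-D3(BJ)/def2-SVP, in electronic energy in the gas phase, raises the barrier, counted from the reactant at its lowest located minimum, by 6.3 kcal/mol.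

Last come the continuum solvents, taken one model at a time. Going from the gas phase to a conductor-like polarizable continuum model of acetonitrile at B3LYP-D3(BJ)/def2-SVP, in electronic energy, lowers the barrier, counted from the reactant at its lowest located minimum, by 2.1 kcal/mol. Beside it, going from the gas phase to the SMD (solvation model based on density) continuum model of acetonitrile at B3LYP-D3(BJ)/def2-SVP, in electronic energy, lowers the barrier, counted from the reactant at its lowest located minimum, by 1.9 kcal/mol. Turning to the other solvent, going from the gas phase to a conductor-like polarizable continuum model of toluene at B3LYP-D3(BJ)/def2-SVP, in electronic energy, moves the barrier, counted from the reactant at its lowest located minimum, by 1.0 kcal/mol, which counts as about the same. And going from the gas phase to the SMD (solvation model based on density) continuum model of toluene at B3LYP-D3(BJ)/def2-SVP, in electronic energy, lowers the barrier, counted from the reactant at its lowest located minimum, by 1.2 kcal/mol.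

Where does the step lead? We write down a -1.3 kcal/mol reaction energy in electronic energy between the minima at the two ends of the path at B3LYP-D3(BJ)/def2-SVP in the gas phase. Beside it stands a 6.7 kcal/mol reaction energy in electronic energy between the minima at the two ends of the path at ωB97M-V/def2-TZVP//B3LYP-D3(BJ)/def2-SVP in the gas phase. We also record a 6.7 kcal/mol reaction energy in electronic energy between the separate, relaxed molecules of the two sides at ωB97M-V/def2-TZVP//B3LYP-D3(BJ)/def2-SVP in the gas phase. The blind forecast of 17.0 kcal/mol for the reaction energy in electronic energy between the separate, relaxed molecules of the two sides at ωB97M-V/def2-TZVP//B3LYP-D3(BJ)/def2-SVP in the gas phase was 10.3 kcal/mol too high.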